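What is the barrier of the step below, and how does its value depend on the level of theory?

In `Cl[c:2]1o[cH:8][cH:7][cH:5]1.COC(=O)OC[CH:1]=[O:3]>>COC(=O)OC[C@H:1]1[C@@:2]2(Cl)O[C@H:8]([CH:7]=[CH:5]2)[O:3]1`, C2 of the furan ring carries the chlorine and sits next to the ring oxygen, while C8, on the other side of that oxygen, carries hydrogen. The aldehyde carbon C1 is double-bonded to O3 and bears a methylene group, which leads through an oxygen to the methyl carbonate group. C2-C1 forms and C8-O3 forms. C1-O3 drops to a single bond, C2-C5 drops to a single bond, C7-C8 drops to a single bond and C5-C7 rises to a double bond.

As drawn, from left to right, this step is a hetero-Diels-Alder reaction of a diene with a heterodienophile.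

The reacting atoms form a ring of six atoms at the exo transition state.

From these structures, the forecaster reasoned that the furan ring must pay for the stabilization it gives up. A carbonyl group would be a poor partner in the neutral, uncatalyzed case. The forecaster thought the chlorine would slow attack on the aldehyde carbon. Bonding that carbon to the chlorine-bearing end should also cost a little. All of this should weigh on the barrier. For the energy of the whole step, trading the carbonyl pi bond for new single bonds should buy less than in an all-carbon case. The forecaster judged that the chlorine in its acetal-like position would give the product some stabilization. The forecaster concluded that the step would be exothermic.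

Now for the energies. Here the level is ωB97M-V/def2-TZVP//B3LYP-D3(BJ)/def2-SVP in the gas phase, energies are told in electronic energy and a barrier is measured from the separated molecules, save where something else is named.

The saddle point lies at a 24.1 kcal/mol barrier above the separated molecules, in electronic energy at ωB97M-V/def2-TZVP//B3LYP-D3(BJ)/def2-SVP in the gas phase.

The blind forecast of 29.0 kcal/mol for the barrier in electronic energy above the separated molecules at ωB97M-V/def2-TZVP//B3LYP-D3(BJ)/def2-SVP in the gas phase turned out 4.9 kcal/mol too high.

Other levels can be applied to the same structures. Keeping the structures of the saddle point and of the minima on both sides as B3LYP-D3(BJ)/def2-SVP gave them, the barrier in electronic energy above the separated molecules in the gas phase is 22.0 kcal/mol at B3LYP-D3(BJ)/def2-SVP, 25.8 kcal/mol at B3LYP-D3(BJ)/def2-TZVP, 21.7 kcal/mol at M06-2X/6-31G(d), 25.4 kcal/mol at M06-2X/def2-TZVP and 24.1 kcal/mol at ωB97M-V/def2-TZVP.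

Staying with the functional of the geometry, in electronic energy in the gas phase, the change from B3LYP-D3(BJ)/def2-SVP to B3LYP-D3(BJ)/def2-TZVP//B3LYP-D3(BJ)/def2-SVP raises the barrier, counted from the separated molecules, by 3.8 kcal/mol.

A second functional comes next: in electronic energy in the gas phase, the change from B3LYP-D3(BJ)/def2-SVP to M06-2X/6-31G(d)//B3LYP-D3(BJ)/def2-SVP moves the barrier, counted from the separated molecules, by 0.3 kcal/mol: the two values count as about the same.

Last in this row, in electronic energy in the gas phase, the change from B3LYP-D3(BJ)/def2-SVP to M06-2X/def2-TZVP//B3LYP-D3(BJ)/def2-SVP raises the barrier, counted from the separated molecules, by 3.4 kcal/mol.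

The step leads on to its reaction energy. The path ends at a 2.1 kcal/mol reaction energy between the minima at the two ends of the path, in electronic energy at ωB97M-V/def2-TZVP//B3LYP-D3(BJ)/def2-SVP in the gas phase. The geometry's own level gives an 8.1 kcal/mol reaction energy between the minima at the two ends of the path, in electronic energy at B3LYP-D3(BJ)/def2-SVP in the gas phase. Next comes a -1.8 kcal/mol reaction energy between the separate, relaxed molecules of the two sides, in electronic energy at ωB97M-V/def2-TZVP//B3LYP-D3(BJ)/def2-SVP in the gas phase.

The blind forecast of -6.0 kcal/mol for the reaction energy in electronic energy between the separate, relaxed molecules of the two sides at ωB97M-V/def2-TZVP//B3LYP-D3(BJ)/def2-SVP in the gas phase turned out 4.2 kcal/mol too low.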